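Student: In `C[O:9][CH2:5][C-:7]=[NH2+:6]>>C[O:9][C:7]([NH2:6])=[CH2:5]`, how high is the barrier, and how far does that number differ from one level of theory to another?

Tutor: Begin with the bonds that have to change. C7-O9 forms and C5-O9 breaks, so O9, with its methyl group, leaves C5 and ends up on C7. Two more bonds change in the same step: C7-N6 drops to a single bond and C7-C5 rises to a double bond. The formal charges on C7 and N6 in the reactant are gone in the product, which is neutral as drawn and carries the amino group and the methoxy group on one carbon, C7, with a methylene end at C5.

At the saddle point, three of the four labelled atoms form a ring, and a bond that changes lies outside it. The saddle point and the minima on both sides were optimised at B3LYP-D3(BJ)/def2-SVP; every other level we meet here is a single point on those structures.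

That leaves two questions. How high is the barrier at each level? And what separates the two ends of the path at each level? One convention comes ahead of any energy: the level is B3LYP-D3(BJ)/def2-SVP in the gas phase and the energies are given in electronic energy, unless something else is named; a barrier is counted from the minimum at the reactant end of the path.

Take the barrier. The optimised structures themselves give a barrier of 49.3 kcal/mol in electronic energy above the minimum at the reactant end of the path at B3LYP-D3(BJ)/def2-SVP in the gas phase. The first single point gives a barrier of 49.6 kcal/mol in electronic energy above the minimum at the reactant end of the path at B3LYP/def2-SVP//B3LYP-D3(BJ)/def2-SVP in the gas phase. The second single point, with another functional and another basis set, gives a barrier of 53.2 kcal/mol in electronic energy above the minimum at the reactant end of the path at ωB97M-V/def2-TZVP//B3LYP-D3(BJ)/def2-SVP in the gas phase.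

Now the two ends of the path. The optimised minima give a reaction energy in electronic energy between the minima at the two ends of the path at B3LYP-D3(BJ)/def2-SVP in the gas phase that comes to -43.3 kcal/mol. The first single point gives a reaction energy in electronic energy between the minima at the two ends of the path at B3LYP/def2-SVP//B3LYP-D3(BJ)/def2-SVP in the gas phase that comes to -42.8 kcal/mol. The second one gives a reaction energy in electronic energy between the minima at the two ends of the path at ωB97M-V/def2-TZVP//B3LYP-D3(BJ)/def2-SVP in the gas phase that comes to -41.4 kcal/mol.

Now set the barriers against the level of the optimisation, in the same order. For the dispersion term, at B3LYP-D3(BJ)/def2-SVP, in electronic energy, the D3(BJ) dispersion term moves the barrier, counted from the minimum at the reactant end of the path, by 0.3 kcal/mol, which counts as about the same. The second single point remains, and set against B3LYP-D3(BJ)/def2-SVP, ωB97M-V/def2-TZVP//B3LYP-D3(BJ)/def2-SVP raises the barrier, counted from the minimum at the reactant end of the path, by 3.8 kcal/mol, both in electronic energy in the gas phase.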